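Take first what the drawings settle. In `O=C/[CH:4]=[CH:2]/Cl` an aldehyde group sits on C4 and a chlorine on C2. The other molecule is `[CH2:3]=[CH:5][C:9](=[CH2:6])C` in the methyl member and `[CH2:3]=[CH:5][C:9](=[CH2:6])C1CC1` in the cyclopropyl member, and the one thing that differs between them is the group on C9. Two bonds form, C3-C4 and C6-C2, and a six-membered ring closes. C9 takes part in neither new bond. It stands next to C6, so the varied group sits one atom from a bond-forming carbon.

What should such a group do to the barrier? The forecaster reasoned that a cyclopropyl ring would pass electron density into the diene better than a methyl group. The forecaster assumed that the ring on C9 would bring no penalty for its size. The forecaster judged the difference to be electronic only, and it expected the cyclopropyl member to have the lower barrier. The forecaster expected a moderate gap because the group acts from an internal carbon, and it guessed a figure for that gap.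

Unless something else is named, an energy here is an electronic energy at ωB97M-V/def2-TZVP on geometries from B3LYP-D3(BJ)/def2-SVP in the gas phase, and a barrier is counted from the separated molecules. Each member's transition state is the exo one; the endo paths are not compared here. The blind forecast that the cyclopropyl member would have the lower barrier holds: the barrier in electronic energy above the separated molecules at ωB97M-V/def2-TZVP//B3LYP-D3(BJ)/def2-SVP in the gas phase for the methyl member, 18.3 kcal/mol, is higher than that for the cyclopropyl member, 16.7 kcal/mol. As to the size of the gap, the blind forecast of 1.5 kcal/mol for the gap by which the cyclopropyl member would lie below the other, both barriers taken in electronic energy above the separated molecules at ωB97M-V/def2-TZVP//B3LYP-D3(BJ)/def2-SVP in the gas phase, came out 0.1 kcal/mol too small, which counts as a hit. Stated from one member to the other, the barrier in electronic energy above the separated molecules at ωB97M-V/def2-TZVP//B3LYP-D3(BJ)/def2-SVP in the gas phase of the cyclopropyl member lies 1.6 kcal/mol below that of the methyl member.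

A gap in energy says nothing yet about structure. What has to be known is what happens to each new bond at the two transition states. For the progress of the bonds, bond orders are Wiberg bond orders in the IAO basis, at B3LYP-D3(BJ)/def2-SVP.

The group stands on C9, next to C6. The bond to ask about now is C6-C2. The two members are about the same in the C6-C2 distance and the mean share of their change in bond order that the two forming bonds have made, all at the transition state. And at the other end of the diene? C3-C4 at the transition state of the methyl member, 2.54 Å, is shorter than that bond at the transition state of the cyclopropyl member, 2.59 Å. How do the two new bonds compare within each member? C3-C4 at the transition state of the methyl member, 2.54 Å, is longer than C6-C2, 2.06 Å, and C6-C2 at the transition state of the cyclopropyl member, 2.04 Å, is shorter than C3-C4, 2.59 Å. In terms of progress, C6-C2 is further along than C3-C4 at the transition state of the methyl member, and at the transition state of the cyclopropyl member, C6-C2 is further along than C3-C4. How evenly do the two bonds change? The synchronicity at the transition state of the cyclopropyl member, 0.63, is smaller than that at the transition state of the methyl member, 0.69. Where on the path do these structures stand? The transition state is early in both members.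

Where does the step end? The reaction energy in electronic energy between the separate, relaxed molecules of the two sides at ωB97M-V/def2-TZVP//B3LYP-D3(BJ)/def2-SVP in the gas phase for the methyl member, -48.1 kcal/mol, and that for the cyclopropyl member, -48.5 kcal/mol, are about the same.

A last question: what do the two barriers come to on the method that produced the geometries? The barrier in electronic energy above the separated molecules at B3LYP-D3(BJ)/def2-SVP in the gas phase for the cyclopropyl member, 8.7 kcal/mol, is lower than that for the methyl member, 10.5 kcal/mol.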